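Start with the groups at the reacting atoms. In the furan `Br[c:3]1o[cH:4][cH:1][cH:5]1`, C3 carries the bromine and is joined to the ring oxygen; C4, on the other side of that oxygen, carries a hydrogen. C5 and C1 are the two ring carbons between them. In the dienone `C=CC(=O)[CH:7]=[CH2:8]`, C7 is bonded to the carbonyl carbon and C8 is the methylene end of that vinyl group. The second vinyl group on the carbonyl carbon has no labels and appears unchanged in the product `C=CC(=O)[C@@H:7]1[C@:3]2(Br)O[C@@H:4]([CH:1]=[CH:5]2)[CH2:8]1`.

Which bonds must change? C3-C7 forms and C4-C8 forms. In the product the ring oxygen bridges C3 and C4. C3-C5 drops to a single bond, C1-C4 drops to a single bond, and C7-C8 drops to a single bond. C5-C1 rises to a double bond. The bromine ends on the bridgehead C3, next to C7, the carbon with the acyl group.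

What shape does the saddle point have? The reacting atoms form a ring of six atoms there, the approach is exo, and the enone part is s-cis. The saddle point and the minima on both sides were optimised at B3LYP-D3(BJ)/def2-SVP; each of the other levels is a single point on those geometries.

How high is the barrier, and how does the number depend on the level at which the energy is taken? A convention comes before any energy: unless something else is named, an energy here is an electronic energy at B3LYP-D3(BJ)/def2-SVP in the gas phase, and a barrier is counted from the separated molecules.

What does the step to the first of the other levels do? For this saddle point, in electronic energy in the gas phase, the change from B3LYP-D3(BJ)/def2-SVP to M06-2X/6-31G(d)//B3LYP-D3(BJ)/def2-SVP raises the barrier, counted from the separated molecules, by 2.0 kcal/mol.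

What follows when that level's basis set is exchanged? Here, in electronic energy in the gas phase, the change from B3LYP-D3(BJ)/def2-SVP to M06-2X/def2-TZVP//B3LYP-D3(BJ)/def2-SVP raises the barrier, counted from the separated molecules, by 4.5 kcal/mol.

And the last level on the same geometries? In this case, in electronic energy in the gas phase, the change from B3LYP-D3(BJ)/def2-SVP to ωB97M-V/def2-TZVP//B3LYP-D3(BJ)/def2-SVP raises the barrier, counted from the separated molecules, by 4.8 kcal/mol.

Which barriers stand behind these shifts? At the geometry's own level the calculation finds a barrier of 13.2 kcal/mol in electronic energy above the separated molecules at B3LYP-D3(BJ)/def2-SVP in the gas phase. The first single point yields a barrier of 15.2 kcal/mol in electronic energy above the separated molecules at M06-2X/6-31G(d)//B3LYP-D3(BJ)/def2-SVP in the gas phase. The next one has a barrier of 17.7 kcal/mol in electronic energy above the separated molecules at M06-2X/def2-TZVP//B3LYP-D3(BJ)/def2-SVP in the gas phase. The last comes out as a barrier of 18.0 kcal/mol in electronic energy above the separated molecules at ωB97M-V/def2-TZVP//B3LYP-D3(BJ)/def2-SVP in the gas phase.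

What of the reaction energy, taken in the same order of levels? The optimised structures give a -12.8 kcal/mol reaction energy in electronic energy between the separate, relaxed molecules of the two sides at B3LYP-D3(BJ)/def2-SVP in the gas phase. The computed value is then a -19.0 kcal/mol reaction energy in electronic energy between the separate, relaxed molecules of the two sides at M06-2X/6-31G(d)//B3LYP-D3(BJ)/def2-SVP in the gas phase. After it stands a -13.3 kcal/mol reaction energy in electronic energy between the separate, relaxed molecules of the two sides at M06-2X/def2-TZVP//B3LYP-D3(BJ)/def2-SVP in the gas phase. The series ends with a -17.0 kcal/mol reaction energy in electronic energy between the separate, relaxed molecules of the two sides at ωB97M-V/def2-TZVP//B3LYP-D3(BJ)/def2-SVP in the gas phase.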